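We begin with the ring of five atoms at the saddle point of this step, `COC(OC)[S@@:1]([S:8][CH2:5]C)=[O:3]>>C[CH:5]=[S:8].COC(OC)[S:1][OH:3]`: H5, C5, S8, S1 and O3, in that order around the ring. Let us read the reactant `C[CH2:5][S:8][S@@:1](=[O:3])C(OC)OC` on the board. S1 carries O3, S8 and a carbon with two methoxy groups. S8 is joined to C5, and C5 bears a methyl group and H5.

Now the changes, taken from the drawing. H5-C5 breaks and H5-O3 forms. S8-S1 breaks in the same step. C5-S8 rises to a double bond, and that gives `C[CH:5]=[S:8]`. S1-O3 drops to a single bond, and that gives `COC(OC)[S:1][OH:3]`, with the former H5 now on O3. As drawn, from left to right, this step is a syn elimination of a thiosulfinate over five centres, giving a thiocarbonyl compound and a sulfenic acid.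

We locate the saddle point and the minima on both sides at B3LYP-D3(BJ)/def2-SVP. Every other level we consider is a single point on those structures. So we have three questions on the board. How high does the saddle point stand at the level of the geometry? What do the other levels give on those structures? And how far apart do the two sides of the reaction lie?

One convention for all that comes next: what follows is electronic energy at B3LYP-D3(BJ)/def2-SVP in the gas phase, with each barrier counted from the reactant at its lowest located minimum, wherever nothing else is named. For the reacting ring, the geometry's own level gives a barrier of 16.5 kcal/mol at B3LYP-D3(BJ)/def2-SVP in the gas phase, in electronic energy, above the reactant at its lowest located minimum. We keep the basis set and change the functional, and the calculation arrives at a barrier of 16.6 kcal/mol at PBE0-D3(BJ)/def2-SVP//B3LYP-D3(BJ)/def2-SVP in the gas phase, in electronic energy, above the reactant at its lowest located minimum. A third functional on that basis set brings a barrier of 19.6 kcal/mol at ωB97X-D/def2-SVP//B3LYP-D3(BJ)/def2-SVP in the gas phase, in electronic energy, above the reactant at its lowest located minimum. The remaining two levels share one functional and differ in basis set. One of them yields a barrier of 21.9 kcal/mol at M06-2X/6-31G(d)//B3LYP-D3(BJ)/def2-SVP in the gas phase, in electronic energy, above the reactant at its lowest located minimum. The other yields a barrier of 26.0 kcal/mol at M06-2X/def2-TZVP//B3LYP-D3(BJ)/def2-SVP in the gas phase, in electronic energy, above the reactant at its lowest located minimum.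

Now the two sides of the reaction, in the same order of levels. We start from the geometry's own level, with a reaction energy of 13.7 kcal/mol at B3LYP-D3(BJ)/def2-SVP in the gas phase, in electronic energy, between the separate, relaxed molecules of the two sides. Next on the board stands a reaction energy of 15.8 kcal/mol at PBE0-D3(BJ)/def2-SVP//B3LYP-D3(BJ)/def2-SVP in the gas phase, in electronic energy, between the separate, relaxed molecules of the two sides. The third functional brings a reaction energy of 9.8 kcal/mol at ωB97X-D/def2-SVP//B3LYP-D3(BJ)/def2-SVP in the gas phase, in electronic energy, between the separate, relaxed molecules of the two sides. The last pair of levels gives a reaction energy of 10.3 kcal/mol at M06-2X/6-31G(d)//B3LYP-D3(BJ)/def2-SVP in the gas phase, in electronic energy, between the separate, relaxed molecules of the two sides, and then a reaction energy of 15.5 kcal/mol at M06-2X/def2-TZVP//B3LYP-D3(BJ)/def2-SVP in the gas phase, in electronic energy, between the separate, relaxed molecules of the two sides.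

Let us return to the saddle point and set each barrier beside the one from the geometry's own level, going down the board line by line. We take the level that shares its basis set first. With B3LYP-D3(BJ)/def2-SVP as the reference, PBE0-D3(BJ)/def2-SVP//B3LYP-D3(BJ)/def2-SVP moves the barrier, counted from the reactant at its lowest located minimum, by no more than 0.1 kcal/mol, in electronic energy in the gas phase: the two values count as about the same. The next line is the third functional. With B3LYP-D3(BJ)/def2-SVP as the reference, ωB97X-D/def2-SVP//B3LYP-D3(BJ)/def2-SVP gives a barrier, counted from the reactant at its lowest located minimum, that is 3.1 kcal/mol higher, in electronic energy in the gas phase. That leaves the pair with the shared functional, one basis set and then the other. With B3LYP-D3(BJ)/def2-SVP as the reference, M06-2X/6-31G(d)//B3LYP-D3(BJ)/def2-SVP gives a barrier, counted from the reactant at its lowest located minimum, that is 5.4 kcal/mol higher, in electronic energy in the gas phase. With B3LYP-D3(BJ)/def2-SVP as the reference, M06-2X/def2-TZVP//B3LYP-D3(BJ)/def2-SVP gives a barrier, counted from the reactant at its lowest located minimum, that is 9.5 kcal/mol higher, in electronic energy in the gas phase.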